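In `C/[CH:9]=[CH:8]/[CH:2]=[CH:7]\[C:3](c1ccoc1)=[C:5]=O>>C[C@H:9]1[CH:8]=[CH:2][CH:7]=[C:3](c2ccoc2)[C:5]1=O`, one bond has to be made, C5-C9, between the central carbon of the ketene and the far alkene carbon of the chain, and none has to be broken. The step drawn here, read from left to right, is a six-electron ring closure of a dienylketene to a cyclohexa-2,4-dienone. The reactant is an open chain running C9, C8, C2, C7, C3, C5, with double bonds joining C8 to C9, C2 to C7 and C3 to C5, and a doubly bonded oxygen on C5. C9 bears a methyl group and one hydrogen; C8, C2 and C7 bear one hydrogen each; C3 bears a furan ring, attached through a carbon that is not bonded to the ring oxygen. The C2-C7 double bond is drawn cis, with C8 and C3 on the same side. The new bond C5-C9 closes a six-membered ring of carbons. C8-C9 drops to a single bond, C2-C8 rises to a double bond, C7-C2 drops to a single bond, C3-C7 rises to a double bond, and C5-C3 drops to a single bond. C5 is now a ketone carbon between C3 and C9, and C9 is a stereocentre bearing the methyl group and one hydrogen, in the one configuration drawn. Electronic energies in the gas phase, barriers from the reactant at its lowest located minimum; both levels on geometries from B3LYP-D3(BJ)/def2-SVP. 10.3 kcal/mol at B3LYP/def2-SVP, 7.7 kcal/mol at B3LYP-D3(BJ)/def2-SVP: this step's barrier moves by -2.6 kcal/mol between the two. Eight of ten of the 115 steps of its class computed alike show a move between -3.6 kcal/mol and -1.0 kcal/mol, with a median of -2.0 kcal/mol: this step lies inside that span. What carries over to a next step computed alike is the barrier at B3LYP/def2-SVP plus the class's median, with an allowance of 1.6 kcal/mol, as an estimate of the barrier at B3LYP-D3(BJ)/def2-SVP: the sum lay that near in eight of ten or more of the steps counted. This step's own barriers, 10.3 kcal/mol at B3LYP/def2-SVP and 7.7 kcal/mol at B3LYP-D3(BJ)/def2-SVP, differ by 2.6 kcal/mol; with the median added the sum reads 8.3 kcal/mol and misses by 0.6 kcal/mol: within the allowance. This step is itself among the 115 steps counted.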